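In `COC(=O)[N:8]=[N+:1]=[N-:2].C[C:9]#[C:5]CO>>COC(=O)[n:8]1[n:1][n:2][c:9](C)[c:5]1CO`, the left side has an ester group on N8, while N1 and N2 carry no group of their own. On the alkyne, C9 bears a methyl group and C5 bears a hydroxymethyl group.

As drawn, from left to right, this step is a 1,3-dipolar cycloaddition of an azide to an alkyne.

Partner A is `COC(=O)[N:8]=[N+:1]=[N-:2]`, which bears N1, N2 and N8, and partner B is `C[C:9]#[C:5]CO`, which bears C5 and C9. Two bonds form, N8-C5 and N2-C9. The product is a ring of five atoms. C5-C9 is a triple bond on the left and a ring bond on the right.

The forecaster reasoned that the ester group would pull electron density out of the azide unit. It argued that the methyl group on C9 should be the better donor and that the oxygen of the hydroxymethyl group should drain C5 slightly. It judged that N2 would be the freer and more exposed end of the azide, while N8 would have the ester group to contend with. The forecaster concluded that N2-C9 would be further along than N8-C5 at the transition state. It guessed a length for each of these two contacts. For the height of the step, the forecaster thought that the ester group and the alkyl groups on the alkyne should help. It reasoned that the hydroxyl group could bind to the ester carbonyl in the complex of the two partners and that this would offset part of that help. It guessed a barrier above that complex.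

Now to the saddle point itself, which the calculation locates with a single imaginary frequency of 322i cm-1. There the optimised structure has N8-C5 at 2.31 Å and N2-C9 at 2.14 Å at the transition state. For N8-C5, the forecast of 2.30 Å for N8-C5 was 0.01 Å too short, which counts as a hit. The forecast of 2.18 Å for N2-C9 was 0.04 Å too long, which counts as a hit.

How far have the bonds come at this point? Charges are IAO charges and bond orders are Wiberg bond orders in the IAO basis, at B3LYP-D3(BJ)/def2-SVP. The bond order of N2-C9 at the transition state, 0.31, is larger than that of N8-C5, 0.21. In terms of progress, N2-C9 stands at 25% of its change in bond order at the transition state, and N8-C5 stands at 18% of its change in bond order. Inside the two partners the same structure has an N8-N1 bond order of 1.35, an N1-N2 bond order of 2.17 and a C5-C9 bond order of 2.46. On the pair of forming bonds, the blind forecast that N2-C9 would be further along than N8-C5 at the transition state has the numbers leaning in its favour: they put N2-C9 ahead, though not by enough on every measure for a firm call. The transition state is early, and along the path the bonds change in one stage.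

That leaves the height of the step and where it ends. Unless something else is named, an energy here is an enthalpy at ωB97M-V/def2-TZVP on geometries from B3LYP-D3(BJ)/def2-SVP in the gas phase and a barrier is counted from the complex of the two partners. The calculation gives a barrier of 22.9 kcal/mol at ωB97M-V/def2-TZVP//B3LYP-D3(BJ)/def2-SVP in the gas phase, in enthalpy, above the complex of the two partners. The blind forecast of 23.5 kcal/mol for the barrier in enthalpy above the complex of the two partners at ωB97M-V/def2-TZVP//B3LYP-D3(BJ)/def2-SVP in the gas phase was 0.6 kcal/mol too high, which counts as a hit. The path ends at the ring product, with a -59.6 kcal/mol reaction energy at ωB97M-V/def2-TZVP//B3LYP-D3(BJ)/def2-SVP in the gas phase, in enthalpy, between the minima at the two ends of the path.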